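Student: Which number is "the barrier" of this step, and how high is it?

Tutor: Let us begin with the drawing. `CCOC(=O)/[CH:4]=[S+:6]/[O-:2].CS[CH:9]=[CH2:7]>>CCOC(=O)[C@H:4]1[S:6][O:2][CH2:7][C@H:9]1SC` C4 carries the ethyl ester group and is doubly bonded to S6, which bears the positive charge and holds O2 with its negative charge. In the partner, C9 carries the methylthio group and C7 is the methylene end. Two bonds form, C4-C9 and O2-C7, so a five-membered ring closes through C4, S6, O2, C7 and C9. C4-S6 drops to a single bond, and so does C9-C7. As drawn, from left to right, this step is a 1,3-dipolar cycloaddition of a sulfine (a thiocarbonyl oxide) to an alkene. This sulfine has two forms, and this step starts from the one with the larger group on carbon across from the oxygen; its barrier and reaction energy count from that form alone.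

How high does the saddle point stand, and what becomes of that figure when the kind of energy, the method and the medium change? The saddle point in question is the endo one, with the ester carbonyl group s-trans to the reacting C4-S6 double bond. Here the level is ωB97M-V/def2-TZVP//B3LYP-D3(BJ)/def2-SVP in the gas phase, energies are told in electronic energy and a barrier is measured from the separated molecules, save where something else is named. The step then faces a 20.7 kcal/mol barrier in electronic energy above the separated molecules at ωB97M-V/def2-TZVP//B3LYP-D3(BJ)/def2-SVP in the gas phase.

Now walk through the kinds of energy, one term at a time. With zero-point energy, the step faces a 22.2 kcal/mol barrier in electronic energy with zero-point energy above the separated molecules at ωB97M-V/def2-TZVP//B3LYP-D3(BJ)/def2-SVP in the gas phase. Enthalpy brings a 21.5 kcal/mol barrier in enthalpy above the separated molecules at ωB97M-V/def2-TZVP//B3LYP-D3(BJ)/def2-SVP in the gas phase. The harmonic treatment of free energy comes out as a 35.6 kcal/mol barrier in free energy (harmonic, 1 atm) above the separated molecules at ωB97M-V/def2-TZVP//B3LYP-D3(BJ)/def2-SVP in the gas phase. Treating the low modes after Grimme, the calculation has a 36.2 kcal/mol barrier in free energy (low modes after Grimme, 1 atm) above the separated molecules at ωB97M-V/def2-TZVP//B3LYP-D3(BJ)/def2-SVP in the gas phase. The standard state is the remaining choice. The standard state of a dissolved species is the fixed concentration at which its free energy is counted, a reference that every quoted free energy carries. With that choice, the harmonic treatment yields a 33.7 kcal/mol barrier in free energy (harmonic, 1 M) above the separated molecules at ωB97M-V/def2-TZVP//B3LYP-D3(BJ)/def2-SVP in the gas phase. The Grimme treatment yields a 34.4 kcal/mol barrier in free energy (low modes after Grimme, 1 M) above the separated molecules at ωB97M-V/def2-TZVP//B3LYP-D3(BJ)/def2-SVP in the gas phase.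

Next, hold the structures still and change the method. Keeping the structures of the saddle point and of the minima on both sides as B3LYP-D3(BJ)/def2-SVP gave them, the barrier in electronic energy above the separated molecules in the gas phase is 7.3 kcal/mol at B3LYP-D3(BJ)/def2-SVP, 8.0 kcal/mol at B3LYP-D3(BJ)/6-31G(d), 11.5 kcal/mol at M06-2X/6-31G(d), 23.6 kcal/mol at ωB97X-D/def2-TZVP and 20.7 kcal/mol at ωB97M-V/def2-TZVP. Set against the method of the geometry itself, going from B3LYP-D3(BJ)/def2-SVP to B3LYP-D3(BJ)/6-31G(d)//B3LYP-D3(BJ)/def2-SVP, in electronic energy in the gas phase, moves the barrier, counted from the separated molecules, by 0.7 kcal/mol: the two values count as about the same. Next, going from B3LYP-D3(BJ)/def2-SVP to M06-2X/6-31G(d)//B3LYP-D3(BJ)/def2-SVP, in electronic energy in the gas phase, raises the barrier, counted from the separated molecules, by 4.2 kcal/mol. And for the remaining comparison, going from B3LYP-D3(BJ)/def2-SVP to ωB97X-D/def2-TZVP//B3LYP-D3(BJ)/def2-SVP, in electronic energy in the gas phase, raises the barrier, counted from the separated molecules, by 16.3 kcal/mol.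

Solvent is the setting left to try. At B3LYP-D3(BJ)/def2-SVP, in electronic energy, a conductor-like polarizable continuum model of acetonitrile in place of the gas phase raises the barrier, counted from the separated molecules, by 1.5 kcal/mol. With the other model of that solvent, at B3LYP-D3(BJ)/def2-SVP, in electronic energy, the SMD (solvation model based on density) continuum model of acetonitrile in place of the gas phase moves the barrier, counted from the separated molecules, by 0.5 kcal/mol: the two values count as about the same. Toluene comes next: at B3LYP-D3(BJ)/def2-SVP, in electronic energy, a conductor-like polarizable continuum model of toluene in place of the gas phase moves the barrier, counted from the separated molecules, by 0.8 kcal/mol: the two values count as about the same. In its other model, at B3LYP-D3(BJ)/def2-SVP, in electronic energy, the SMD (solvation model based on density) continuum model of toluene in place of the gas phase moves the barrier, counted from the separated molecules, by 0.5 kcal/mol: the two values count as about the same.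

Where does the step lead? The step has a reaction energy that comes to -31.2 kcal/mol in electronic energy between the minima at the two ends of the path at B3LYP-D3(BJ)/def2-SVP in the gas phase. It also has a reaction energy that comes to -28.8 kcal/mol in electronic energy between the minima at the two ends of the path at ωB97M-V/def2-TZVP//B3LYP-D3(BJ)/def2-SVP in the gas phase.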